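How high is the barrier when an aromatic ring has to swing past its neighbour? The drawings come first. Here is `c1c[cH:3][c:11]2c(c1)s[cH:2][c:5]2-[c:4]1[c:7](nn(-c2ccccc2)[c:8]1[O:1][CH3:6])[CH3:9]`, case A: a pyrazole ring carrying a phenyl group on a ring nitrogen, joined at C4 to C5 on the thiophene ring of a benzothiophene. And here is `O(c1c[c:12]([c:14](-[c:16]2[c:18]3[n:13]c(nc(NC4CCC4)n3n[c:17]2C)C)[c:15](OC)c1)[CH3:19])C`, case B: a benzene ring with a methoxy group opposite C14, joined at C14 to C16 on the pyrazole ring of a fused pyrazole and triazine pair, with a cyclobutylamino group out on the triazine ring.

The step, each time, is the passage of two joined aromatic rings through one plane. On both drawings the partner at the axis is a five-membered ring fused to a six-membered ring, and the ring atoms flanking the axis are the ones to watch. The source of coordinates and energies is OrbMol v2, which is a neural network potential.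

Around C4-C5 of case A, C7 bears a methyl group, C8 bears a methoxy group, C2 bears a hydrogen and C11 belongs to a fused ring. Next to the axis of case B, C12 bears a methyl group, C15 bears a methoxy group, C17 bears a methyl group and C18 belongs to a fused ring. Set the two lists side by side and the odd position out is C2 of case A against C17 of case B. In each molecule the methyl and methoxy groups share a single ring, sitting on either side of the axis, which is the pyrazole ring in case A and the benzene ring in case B.

Case A first. In the flat form of case A C8 lines up with C2, and C7 with C11. In the starting form the angle between the two ring planes of case A is about 70°, at the top of the barrier 2°, in the final form about 70°. The dihedral angle C8-C4-C5-C11 of case A measures 179° at the top of the barrier. The angle C8-C4-C5 of case A goes from 129° in the starting form to 123° at the top of the barrier and to 128° in the final form. Where C8 of case A passes C2, O1···H2 closes to 2.14 Å at the top of the barrier. Where C7 of case A passes C11, the nearest approach is H9···H3 at 1.96 Å. The group joined through O1-C8 of case A turns as well.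

Barriers count from the first minimum, as gas-phase electronic energy. On that scale the profile gives a 9.2 kcal/mol barrier for case A. A single starting conformer stands behind each barrier. Counted from the start, the final form of case A is 1.4 kcal/mol higher. The same profile also holds a return barrier of case A of 7.8 kcal/mol. The potential imitates ωB97M-V in def2-TZVPD.

On to case B, where the ring with the methoxy groups does the swinging. Going through the plane brings C12 of case B past C18 and C15 past C17. In the starting form the twist about C14-C16 of case B is about 60°, at the top of the barrier 5°, in the final form about 60°. Where C12 of case B passes C18, the nearest approach is H19···N13 at 2.37 Å. The energy profile here has a saddle point 26.1 kcal/mol above the start for case B. The end minus the start of case B comes to 0.1 kcal/mol, and the two count as level. One saddle point was found per molecule, and others may exist.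

Now put the two profiles next to each other. The barrier of case B is 16.9 kcal/mol higher than that of case A. Keep the phenyl group of case A and the cyclobutylamino group of case B in view when reading that gap. These molecules differ in more than the groups beside the axis.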